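`[CH:3]#[N+:4][CH2-:1].C/[CH:2]=[CH:6]/C=O`

A methyl group sits on C2 and an aldehyde group on C6, the two carbons of the double bond in `C/[CH:2]=[CH:6]/C=O`, and each of these carbons also bears one hydrogen. In `[CH:3]#[N+:4][CH2-:1]`, the terminal carbon C3 bears one hydrogen and is triple-bonded to N4, which carries a formal positive charge; C1, the other terminal carbon, bears two hydrogens and a formal negative charge. The reaction as drawn is `[CH:3]#[N+:4][CH2-:1].C/[CH:2]=[CH:6]/C=O>>C[C@@H:2]1[CH:3]=[N:4][CH2:1][C@H:6]1C=O`. As drawn, from left to right, this step is a 1,3-dipolar cycloaddition of a nitrile ylide to an alkene. The product side holds one molecule, `C[C@@H:2]1[CH:3]=[N:4][CH2:1][C@H:6]1C=O`, a five-membered ring of four carbons and one nitrogen, in the order C2, C3, N4, C1, C6. Two bonds form, C3-C2 and C1-C6. C2-C6 drops to a single bond. C3 and N4 are joined by a double bond in the ring, and neither formal charge appears in the product. C2 and C6 are stereocentres there, each drawn with a defined configuration. One set of geometries, optimised at B3LYP-D3(BJ)/def2-SVP, serves both levels; the comparison is of electronic energies in the gas phase; a reaction energy is the difference between the separate, relaxed molecules of the two sides. The reaction energy of this step is -67.9 kcal/mol at M06-2X/def2-TZVP, -71.5 kcal/mol at ωB97M-V/def2-TZVP: the reaction energy shifts by -3.6 kcal/mol. For this class (262 counted steps), shifts run from -4.3 kcal/mol to -3.4 kcal/mol in eight cases of ten, with a median of -3.8 kcal/mol; this step is among those counted and lies inside that span. For a further step in this class, the class's rule gives that step's reaction energy at ωB97M-V/def2-TZVP as the one at M06-2X/def2-TZVP less 3.8 kcal/mol, usually to within 0.5 kcal/mol (how far that span reaches from its median); it is the shift's spread that the margin measures: how near either level comes to the true value is another matter. On this step: -67.9 kcal/mol less 3.8 kcal/mol gives -71.7 kcal/mol; the calculation at ωB97M-V/def2-TZVP has -71.5 kcal/mol; the difference, 0.2 kcal/mol, is inside the margin.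

How often such an estimate holds was counted on some computed cases of the class; for further cases it may hold less often.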